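Notes for later, starting at the reactant end of the path, with every bond as the two partners have it. The whole step, labelled, is `C/[N+:4]([CH2-:9])=[CH:5]/[C:7](C)=O.C/[CH:2]=[CH:8]\C=O>>C[N:4]1[CH2:9][C@@H:8](C=O)[C@@H:2](C)[C@H:5]1[C:7](C)=O`. As drawn, from left to right, this step is a 1,3-dipolar cycloaddition of an azomethine ylide to an alkene.

Take the left partner. N4 carries the formal plus charge and a methyl group. It holds C9 by a single bond and C5 by a double bond. C9 is a methylene end with the formal minus charge. C5 has one hydrogen and carries the acetyl group, whose carbonyl carbon is C7. Now the right partner. C2 and C8 share a double bond; C2 carries a methyl group and C8 carries the formyl group.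

The product as drawn holds a five-membered ring with nitrogen in it. Going round that ring, the atoms run N4, C9, C8, C2, C5. The methyl group on N4, the acetyl group on C5, the methyl group on C2 and the formyl group on C8 all stay where they were. Two bonds form: C5-C2 and C9-C8. C2-C8 and N4-C5 each drop to a single bond. The new bond from C5 goes to the methyl-bearing C2, and the one from C9 goes to the formyl-bearing C8. The calculation has the transition state exo, with the formyl group as the reference.

Convention for everything below: unless the sentence names something else, read every energy as electronic energy at B3LYP-D3(BJ)/def2-SVP in the gas phase and every barrier as measured from the complex of the two partners. Likewise, by bond order is meant the Wiberg bond order in the IAO basis. Along the path the bonds change in one stage.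

The atoms to keep in view along the path are C5, C2, C9 and C8. Where does the transition state lie? The transition state lies at 45% of the stretch of the path in which the bonds change. The bonds to read there are C5-C2 and C9-C8. 45% of the way along the stretch of the path in which the bonds change, the electronic energy at B3LYP-D3(BJ)/def2-SVP in the gas phase lies 9.8 kcal/mol above the complex of the two partners; C5-C2 measures 2.39 Å (bond order 0.32), C9-C8 measures 2.22 Å (0.34). How high is the barrier? The climb comes out as a barrier of 9.8 kcal/mol at B3LYP-D3(BJ)/def2-SVP in the gas phase, in electronic energy, above the complex of the two partners, next to a barrier of 10.3 kcal/mol at ωB97M-V/def2-TZVP//B3LYP-D3(BJ)/def2-SVP in the gas phase, in electronic energy, above the complex of the two partners. How far have the two forming bonds come at the transition state? The two forming bonds have made 33% of their change in bond order at the transition state, on average: by that measure (under 40% early, over 60% late) it is early; where it lies on the way, in per cent of the stretch, is another measure.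

Now C5-C2 and C9-C8 once more, at a second point of the path. 75% of the way along the stretch of the path in which the bonds change, the electronic energy at B3LYP-D3(BJ)/def2-SVP in the gas phase lies 5.5 kcal/mol below the complex of the two partners; C5-C2 measures 2.02 Å (bond order 0.69), C9-C8 measures 1.77 Å (0.80). At 75% of that stretch the path is not yet at its end: the energy there lies 25.9 kcal/mol above the minimum at the product end of the path. The calculation finds a -31.4 kcal/mol reaction energy at B3LYP-D3(BJ)/def2-SVP in the gas phase, in electronic energy, between the minima at the two ends of the path. For steps of this kind the more reliable ωB97M-V/def2-TZVP puts the reaction energy about 9 kcal/mol lower than B3LYP-D3(BJ)/def2-SVP does, which would make it about -40 kcal/mol for this step.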